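Student: For `C[N:4]([OH:6])[CH:2](C)[CH:5]=O>>C/[N:4]=[CH:2]/C.O=[CH:5][OH:6]`, how high is the barrier, and how far does that number differ from level to level?

Tutor: Start with the ring of four atoms at the saddle point: C2, N4, O6 and C5. Each side of that ring is a bond that changes. Now read the reactant as drawn. C2 carries a methyl group, N4 and the aldehyde carbon C5. N4 carries a methyl group and the hydroxyl oxygen O6. In the step, C5-O6 forms, C2-C5 breaks, N4-O6 breaks, and C2-N4 rises to a double bond. One product holds C2 and N4, each with its methyl group. The other is formic acid, built from C5, its aldehyde oxygen and O6.

The saddle point and the minima on both sides were optimised at B3LYP-D3(BJ)/def2-SVP in gas phase. Every other level here is a single point on those optimised structures. Three questions stand open. How high is the barrier at the level of the geometry? What does each of the other levels give? How far does each of them stand from the geometry's own level?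

Barriers are counted from the minimum at the reactant end of the path; unless something else is named they are given in electronic energy, in the gas phase, at B3LYP-D3(BJ)/def2-SVP. The step faces a barrier in electronic energy above the minimum at the reactant end of the path at B3LYP-D3(BJ)/def2-SVP in the gas phase that comes to 45.2 kcal/mol. The first of the single points assigns it a barrier in electronic energy above the minimum at the reactant end of the path at B3LYP/def2-SVP//B3LYP-D3(BJ)/def2-SVP in the gas phase that comes to 45.1 kcal/mol. The next single point returns a barrier in electronic energy above the minimum at the reactant end of the path at M06-2X/def2-TZVP//B3LYP-D3(BJ)/def2-SVP in the gas phase that comes to 54.6 kcal/mol. The remaining one gives the step a barrier in electronic energy above the minimum at the reactant end of the path at ωB97M-V/def2-TZVP//B3LYP-D3(BJ)/def2-SVP in the gas phase that comes to 50.7 kcal/mol.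

Now the other end of the path: where do the two products stand against the reactant? The geometry's own level gives a reaction energy in electronic energy between the minima at the two ends of the path at B3LYP-D3(BJ)/def2-SVP in the gas phase that comes to -50.6 kcal/mol. For the first single point, the step has a reaction energy in electronic energy between the minima at the two ends of the path at B3LYP/def2-SVP//B3LYP-D3(BJ)/def2-SVP in the gas phase that comes to -53.0 kcal/mol. The next entry is a reaction energy in electronic energy between the minima at the two ends of the path at M06-2X/def2-TZVP//B3LYP-D3(BJ)/def2-SVP in the gas phase that comes to -47.3 kcal/mol. The remaining single point returns a reaction energy in electronic energy between the minima at the two ends of the path at ωB97M-V/def2-TZVP//B3LYP-D3(BJ)/def2-SVP in the gas phase that comes to -47.3 kcal/mol.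

That leaves the third question, taken in the same order of levels. To begin, set against B3LYP-D3(BJ)/def2-SVP, B3LYP/def2-SVP//B3LYP-D3(BJ)/def2-SVP moves the barrier, counted from the minimum at the reactant end of the path, by 0.1 kcal/mol, which counts as about the same, both in electronic energy in the gas phase. Next, set against B3LYP-D3(BJ)/def2-SVP, M06-2X/def2-TZVP//B3LYP-D3(BJ)/def2-SVP raises the barrier, counted from the minimum at the reactant end of the path, by 9.4 kcal/mol, both in electronic energy in the gas phase. Finally, set against B3LYP-D3(BJ)/def2-SVP, ωB97M-V/def2-TZVP//B3LYP-D3(BJ)/def2-SVP raises the barrier, counted from the minimum at the reactant end of the path, by 5.5 kcal/mol, both in electronic energy in the gas phase.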